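`O=[C:9]([N:2]=[N+:5]=[N-:8])[CH2:7]Br`

Three bonds have to be made or broken here: C7-N2 forms, while C7-C9 and N2-N5 break. So one bond forms and two break. Here is the whole reaction: `O=[C:9]([N:2]=[N+:5]=[N-:8])[CH2:7]Br>>[N:8]#[N:5].O=[C:9]=[N:2][CH2:7]Br`.

What do you see in the reactant, `O=[C:9]([N:2]=[N+:5]=[N-:8])[CH2:7]Br`? C9 carries the oxygen and is joined to two neighbours, C7 and N2. C7 carries the bromine. From N2 the azide chain runs on through N5 to N8, and N2-N5 is drawn as a double bond.

Now look at the products. `[N:8]#[N:5]` is dinitrogen, built from N5 and N8, which leave as a molecule of their own. In `O=[C:9]=[N:2][CH2:7]Br`, C7 sits on N2, and N2 sits on C9. So the carbon that bears the bromine has moved from C9 to N2. Two other bonds differ between the drawings: C9-N2 is single in the reactant and double in the product, and N5-N8 is double in the reactant and triple in the product. The bromine stays on C7, and the oxygen stays on C9.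

What do you want to ask of this reaction? Where along the path does the transition state lie? How high is it? And do the three bonds change together, or one after the other?

To follow the path, you need two conventions. What follows is electronic energy at B3LYP-D3(BJ)/def2-SVP in the gas phase wherever nothing else is named, with each barrier counted from the minimum at the reactant end of the path. Likewise, by bond order is meant the Wiberg bond order in the IAO basis, by charge the IAO charge.

Take a point near the reactant end of the stretch. Which numbers do you look at? Look at the gap between C7 and N2, the two atoms of the new bond, and then at C7-C9 and N2-N5, the two bonds that have to break. Here they are: 2% into the stretch of the path in which the bonds change, the electronic energy at B3LYP-D3(BJ)/def2-SVP in the gas phase stands at 15.5 kcal/mol above the minimum at the reactant end of the path; C7-N2 is 2.36 Å long (bond order 0.02), C7-C9 is 1.54 Å long (0.94), N2-N5 is 1.42 Å long (1.22).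

Where, then, is the top of the climb? The transition state lies at 29% of the stretch of the path in which the bonds change, and judged by how far the bond changes have come, the transition state is early. How high is that saddle point? The calculation gives a barrier of 37.3 kcal/mol in electronic energy above the minimum at the reactant end of the path at B3LYP-D3(BJ)/def2-SVP in the gas phase. Right beside it stands a barrier of 28.6 kcal/mol in electronic energy above the minimum at the reactant end of the path at ωB97M-V/def2-TZVP//B3LYP-D3(BJ)/def2-SVP in the gas phase.

Now go on toward the product end, and keep your eye on N2. This is the atom that parts from N5 and takes on C7, so all the bonds that concern it are worth reading again. What do you find at a point on the far side of the saddle? In the computed path, 75% into the stretch of the path in which the bonds change, the electronic energy at B3LYP-D3(BJ)/def2-SVP in the gas phase stands at 1.2 kcal/mol below the minimum at the reactant end of the path; C7-N2 is 1.72 Å long (bond order 0.75), C7-C9 is 1.93 Å long (0.19), N2-N5 is 2.42 Å long (0.02).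

That leaves the last question: together, or one after the other? Along the path the bonds change in one stage. As for the sequence, along the path N2-N5 changes before C7-N2, and along the path N2-N5 changes before C7-C9.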